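`C[C:3](=[CH2:8])[NH:1][CH2:2][CH2:4]O`

C3 carries a methyl group, a double bond to the terminal methylene C8, and N1. N1 bears one hydrogen and links C3 to C2. C2 and C4 are the two methylene carbons of a short chain, and C4 bears the hydroxyl group. The reactant is open-chain and neutral, with no formal charges. Drawn with labels, the step is `C[C:3](=[CH2:8])[NH:1][CH2:2][CH2:4]O>>C/[C:3]([CH2:8][CH2:4]O)=[NH+:1]/[CH2-:2]`.

In this step a carbon-carbon bond forms, a carbon-carbon bond breaks, a carbon-nitrogen single bond becomes a double bond and a carbon-carbon double bond becomes a single bond; the steps of its class, steps that start from one molecule, taken from a public data set and computed anew, all share this pattern of bonds between the same elements. In the steps of one class the same bonds change and the same ones share an atom; the members have at most 9 non-hydrogen atoms.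

Reading the labels, C4 changes partners. C2, N1, C3 and C8 form a chain of four atoms, and C4 is bonded to one end of that chain in the reactant and to the other end in the product. C4-C2 breaks, and C4 keeps its hydroxyl group. C4-C8 forms at the methylene end of the drawn double bond, and C3-C8 drops to a single bond. In the product, a new carbon chain runs from C3 through C8 to C4 and ends in the hydroxyl group. C3 now has its double bond to N1, which keeps its hydrogen and bears a formal plus charge. C2 is a methylene end bonded to N1 alone, with a formal minus charge.

Geometries from B3LYP-D3(BJ)/def2-SVP; on them electronic energies in the gas phase, barriers from the minimum at the reactant end of the path. This step's barrier reads 80.3 kcal/mol at M06-2X/def2-TZVP and 81.4 kcal/mol at ωB97M-V/def2-TZVP, a move by +1.1 kcal/mol. That move has a median of +0.4 kcal/mol in its class (38 steps computed alike) and runs from -1.2 kcal/mol to +1.5 kcal/mol in eight of ten: this step lies inside that span. A small median move, +0.4 kcal/mol: the allowance is what to mind; what carries over to a next step computed alike is the barrier at M06-2X/def2-TZVP plus the class's median, with an allowance of 1.6 kcal/mol, as an estimate of the barrier at ωB97M-V/def2-TZVP: of the steps counted, eight of ten or more bear that out. If nothing is added, this step's barrier at M06-2X/def2-TZVP is 1.1 kcal/mol off the one at ωB97M-V/def2-TZVP; adding the median gives 80.7 kcal/mol and leaves 0.7 kcal/mol: within the allowance. This step is one of the 38 steps counted.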